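The acetyl member: `C/[N+:7]([CH2-:10])=[CH:4]/[C:5](C)=[O:3].Br[C:1]#[CH:8]>>C[N:7]1[CH2:10][CH:8]=[C:1](Br)[C@H:4]1[C:5](C)=[O:3]`

The phenyl member: `C/[N+:7]([CH2-:10])=[CH:4]/c1ccccc1.Br[C:1]#[CH:8]>>C[N:7]1[CH2:10][CH:8]=[C:1](Br)[C@@H:4]1c1ccccc1`

The pair shown is made of two reactions of a single class: from left to right as drawn, a 1,3-dipolar cycloaddition of an azomethine ylide to an alkyne each time.

Same in both members: the left-hand side is two molecules. One is the alkyne, with bromine on C1, hydrogen on C8 and C1-C8 drawn triple. The other is the ylide: N7 carries a formal plus charge, a methyl group, the double bond to C4 and the methylene end C10, which carries the formal minus charge. The right-hand side is one molecule, built on a five-membered ring running N7, C10, C8, C1, C4. New on the right, for both members: C4-C1 forms and C10-C8 forms. C1-C8 drops to a double bond, C4-N7 drops to a single bond, and the formal charges on N7 and C10 are gone. No bond is lost outright. The one changed group sits on C4, directly on an atom whose bonds change, on both sides of the arrow. In the acetyl member it is the acetyl group, attached through C5, with O3 double-bonded to C5. In the phenyl member it is the phenyl ring, attached through one of its ring carbons. On the right-hand side, C4 is the ring carbon between N7 and C1.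

Either member's reaction energy is a difference between the separate, relaxed molecules of the two sides: right-hand side less left-hand side; a difference of 1.0 kcal/mol or less is too close to call; above that, the lower reaction energy is the more negative or less positive one; neither the kind of energy nor the level changes: each number is an electronic reaction energy at B3LYP-D3(BJ)/def2-SVP; the four numbers rest on the structures optimised in the gas phase.

Taken in the gas phase, the reaction energy is -75.0 kcal/mol in the acetyl member's case and -88.8 kcal/mol in the phenyl member's; the phenyl member's reaction energy is the lower of the two, by 13.8 kcal/mol.

In a conductor-like polarizable continuum model of toluene the reaction energy of the acetyl member is -72.1 kcal/mol and that of the phenyl member -86.8 kcal/mol; the two differ by 14.7 kcal/mol, with the phenyl member the lower.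

Subtracting the acetyl member's reaction energy from the phenyl member's gives the energy of a formal exchange: the phenyl member's reaction forwards, the acetyl member's backwards.

From the gas phase to the conductor-like model of toluene, +2.9 kcal/mol is the shift of the acetyl member's reaction energy and +2.0 kcal/mol that of the phenyl member's; the difference reads -13.8 kcal/mol in the gas phase and -14.7 kcal/mol in the conductor-like model of toluene and so changes by 0.9 kcal/mol.

For 545 pairs from 374 reactions of the class, this change of medium shifts a reaction energy by 2.3 kcal/mol and the difference within a pair by 0.4 kcal/mol, median sizes; in eight pairs out of ten the difference changes by at most 0.8 kcal/mol; ranking is possible in the gas phase for 468 pairs: in the conductor-like model of toluene the ranking comes out the same in 462, opposite in none, too close to call in 6; this pair is part of that count.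

For one more pair from the class, the difference in the gas phase is kept as the estimate in the conductor-like model of toluene, with 0.8 kcal/mol either way covering eight cases out of ten; the lower member stays the lower in 462 of 468 pairs that can be ranked; single reaction energies are shifted at least twice as much, 2.3 kcal/mol against 0.4 kcal/mol in the median; agreement between the two settings is counted; the accuracy of the continuum model is a separate matter.

The rule, applied to this pair, misses by 0.9 kcal/mol, outside the 0.8 kcal/mol allowed; in the gas phase as in the conductor-like model of toluene, the lower reaction energy belongs to the phenyl member.

How often such an estimate holds was counted on some computed cases of the class; for further cases it may hold less often.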